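`[CH:6]#[N+:1][CH2-:8].C[C:5](C)=[CH:7]C=O`

I start with what is drawn. In both reactions `[CH:6]#[N+:1][CH2-:8]` meets a trisubstituted alkene. C5 of that alkene carries two methyl groups. C7 carries one hydrogen and the group that varies. In the formyl member the alkene is `C[C:5](C)=[CH:7]C=O`. In the cyano member it is `C[C:5](C)=[CH:7]C#N`. I note the bonds that must form: C6-C5 and C8-C7. The new ring runs through C5, C6, N1, C8 and C7. The varied group stands directly on C7, an atom that gains a bond. Nothing else differs between the two drawings. I commit to that as the one change.

What would one expect from the structures alone? The forecaster reasoned that donation from the dipole into the empty orbital of the alkene should control the reaction. The forecaster assumed that the surroundings of the forming bonds would be essentially the same in both members. It reasoned that the comparison should come down to how strongly each group would pull down the acceptor orbital of the alkene. The forecaster judged that a formyl group would be a stronger acceptor than a cyano group. It expected the formyl member to have the lower barrier, and it guessed a size for the gap.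

Energies are given in electronic energy at ωB97M-V/def2-TZVP//B3LYP-D3(BJ)/def2-SVP in the gas phase, unless something else is named, and a barrier is counted from the separated molecules. The order of the two members: the blind forecast that the formyl member would have the lower barrier holds: the barrier in electronic energy above the separated molecules at ωB97M-V/def2-TZVP//B3LYP-D3(BJ)/def2-SVP in the gas phase for the formyl member, 3.2 kcal/mol, is lower than that for the cyano member, 5.7 kcal/mol. The blind forecast of 3.0 kcal/mol for the gap by which the formyl member would lie below the other, both barriers taken in electronic energy above the separated molecules at ωB97M-V/def2-TZVP//B3LYP-D3(BJ)/def2-SVP in the gas phase, came out 0.5 kcal/mol too large, which counts as a hit. Member against member, the barrier in electronic energy above the separated molecules at ωB97M-V/def2-TZVP//B3LYP-D3(BJ)/def2-SVP in the gas phase of the cyano member lies 2.5 kcal/mol above that of the formyl member.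

Now I open the two transition states. By bond order is meant the Wiberg bond order in the IAO basis, by charge the IAO charge, at B3LYP-D3(BJ)/def2-SVP. The transition state is early in both members. The group stands on C7. The bond I ask about now is C8-C7, and I set C6-C5 beside it. C6-C5 is further along than C8-C7 at the transition state of the formyl member. How evenly do the two forming bonds change across the pair? The synchronicity at the transition state of the formyl member, 0.62, is smaller than that at the transition state of the cyano member, 0.77. Next I go through the shares and the charges on the four carbons that react. The two members are about the same in the mean share of their change in bond order that the two forming bonds have made, the charge on C6, the charge on C8, the charge on C5 and the charge on C7, all at the transition state.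

Where does each step end? The reaction energy in electronic energy between the separate, relaxed molecules of the two sides at ωB97M-V/def2-TZVP//B3LYP-D3(BJ)/def2-SVP in the gas phase for the formyl member, -71.5 kcal/mol, and that for the cyano member, -71.3 kcal/mol, are about the same. I finish with a second pair of barriers. The barrier in electronic energy above the separated molecules at B3LYP-D3(BJ)/def2-SVP in the gas phase for the cyano member, 3.1 kcal/mol, is higher than that for the formyl member, 0.6 kcal/mol.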